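How much of the new ring bond is in place when this molecule reaches the top of its climb? The step as drawn is `C[C:2](=[CH2:1])[CH-:8][N+:6]#[C:3]c1cccnc1>>C[C:2]1=[CH:8][N:6]=[C:3](c2cccnc2)[CH2:1]1`. The step drawn here, read from left to right, is a 1,5-electrocyclisation of a C-vinyl nitrile ylide.

Start with the left side. It is an open chain. C8 carries the negative formal charge and is bonded to N6, which carries the positive one. N6 has a triple bond to C3, and C3 bears the pyridine ring. On its other side, C8 is bonded to C2, which holds a methyl group and a double bond to the methylene end, C1. The product on the right has a five-membered ring with one nitrogen in it.

One bond forms: C3-C1. Along the chain, C2-C1 drops to a single bond and C8-C2 rises to a double bond. C3-N6 is triple on the left and double on the right.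

Three things are open. How close are the two ends at the saddle point? How far have the bonds of the chain moved by then? And what happens to the charge on the two carbons that have to join?

The saddle point shows C3-C1 measuring 2.45 Å at the transition state, set beside C3-C1 measuring 1.52 Å at the product end of the path. Bond orders are Wiberg bond orders in the IAO basis and charges are IAO charges, at B3LYP-D3(BJ)/def2-SVP. C3-C1 stands at 24% of its change in bond order at the transition state, with a bond order of 0.31 for C3-C1. Along the carbon side of the chain, the same structure shows a bond order of 1.30 for C8-C2 and a bond order of 1.56 for C2-C1. Around the nitrogen it shows a bond order of 1.86 for C3-N6 and a bond order of 1.41 for C8-N6.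

Now the charges. The calculation has C3 with a charge of -0.06 e at the reactant end of the path and C3 with a charge of 0.02 e at the transition state. For the methylene end it has C1 with a charge of -0.32 e at the reactant end of the path and C1 with a charge of -0.34 e at the transition state.

The saddle point is early, and the path has a single stage.

What does the closure cost, and where does it end? The level is ωB97M-V/def2-TZVP//B3LYP-D3(BJ)/def2-SVP in the gas phase, the energies are given in electronic energy and a barrier is counted from the minimum at the reactant end of the path, unless something else is named. The ring closure has to pass a 9.5 kcal/mol barrier at ωB97M-V/def2-TZVP//B3LYP-D3(BJ)/def2-SVP in the gas phase, in electronic energy, above the minimum at the reactant end of the path. The step ends with a -50.9 kcal/mol reaction energy at ωB97M-V/def2-TZVP//B3LYP-D3(BJ)/def2-SVP in the gas phase, in electronic energy, between the minima at the two ends of the path.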